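Follow the reaction `[CH:4]#[N+:7][CH2-:9].C[C:5](C)=[N:2]C1CC1>>C[C:5]1(C)[CH:4]=[N:7][CH2:9][N:2]1C1CC1` along its path, naming the bonds that change, the height of the barrier and the place of the transition state.

The structures come first. In `[CH:4]#[N+:7][CH2-:9]` the carbon C4 carries one hydrogen and is joined to N7 by a triple bond. N7 bears the positive formal charge and links C4 to C9, a methylene end with the negative formal charge. In `C[C:5](C)=[N:2]C1CC1` the carbon C5 carries two methyl groups and is joined to N2 by a double bond, and N2 carries a cyclopropyl group. C4 and C9 stand at the two ends of a three-atom chain through N7, whereas C5 and N2 are direct neighbours.

Reading the two sides of the scheme, two bonds form: C4-C5 joins the end with the hydrogen to the end with the methyl groups, and C9-N2 joins the methylene end to the nitrogen with the cyclopropyl group. The two new bonds close a ring of five atoms in `C[C:5]1(C)[CH:4]=[N:7][CH2:9][N:2]1C1CC1`. In that structure C5-N2 drops to a single bond, and C4-N7 drops from a triple to a double bond. The two methyl groups stay on C5, the cyclopropyl group stays on N2, and C4 keeps its hydrogen.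

The step drawn here, read from left to right, is a 1,3-dipolar cycloaddition of a nitrile ylide to an imine.

From here on, energies are given in electronic energy at B3LYP-D3(BJ)/def2-SVP in the gas phase and a barrier is counted from the complex of the two partners, unless something else is named. As for the bonds, by bond order is meant the Wiberg bond order in the IAO basis.

The atoms to watch are C4 and C5 on one side and C9 and N2 on the other. Along the path, 25% into the stretch of the path in which the bonds change, the electronic energy at B3LYP-D3(BJ)/def2-SVP in the gas phase stands at 13.4 kcal/mol above the complex of the two partners; C4-C5 is 2.46 Å long (bond order 0.17), C9-N2 is 2.37 Å long (0.16).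

Where does the transition state lie? The transition state lies at 35% of the stretch of the path in which the bonds change.

How far have the bond changes come there? Judged by how far the bond changes have come at the transition state, 26% on average (under 40% early, over 60% late), the transition state is early; the per cent of the stretch says where it lies on the way, which is another measure.

How high is the barrier? The climb comes out as a 14.4 kcal/mol barrier above the complex of the two partners, in electronic energy at B3LYP-D3(BJ)/def2-SVP in the gas phase. Beside it stands a 14.7 kcal/mol barrier above the complex of the two partners, in electronic energy at ωB97M-V/def2-TZVP//B3LYP-D3(BJ)/def2-SVP in the gas phase.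

Which of C4-C5 and C9-N2 has come further at the transition state? At the transition state, C4-C5 and C9-N2 are about equally far along.

The calculation finds that the path has a single stage.

Do C4-C5 and C9-N2 change together or one after the other? Along the path C4-C5 and C9-N2 change together.

At what point of the stretch does each of them reach the midpoint of its change? C4-C5 is half changed at 53% of the stretch of the path in which the bonds change, and C9-N2 is half changed at 53% of that stretch.

The labels to read once more are C4, C5, C9 and N2. Then, 99% into the stretch of the path in which the bonds change, the electronic energy at B3LYP-D3(BJ)/def2-SVP in the gas phase stands at 40.1 kcal/mol below the complex of the two partners; C4-C5 is 1.65 Å long (bond order 0.91), C9-N2 is 1.60 Å long (0.93). At 99% of that stretch the path is not yet at its end: the energy there lies 11.4 kcal/mol above the minimum at the product end of the path. The calculation gives a reaction energy that comes to -51.5 kcal/mol between the minima at the two ends of the path, in electronic energy at B3LYP-D3(BJ)/def2-SVP in the gas phase. With the geometries unchanged, a better level, ωB97M-V/def2-TZVP, gives this step a reaction energy of -58.9 kcal/mol.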